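Start with what the drawing can vouch for. The reaction as drawn is `c1csc([C:9]#[N+:5][O-:4])c1.C[C:6](C)=[CH2:3]>>C[C:6]1(C)[C:9](c2cccs2)=[N:5][O:4][CH2:3]1`. On the left, C9 carries a thiophene ring and is drawn triple-bonded to N5, and N5 carries O4 at the end of the chain. In the other molecule, C6 carries two methyl groups and is drawn double-bonded to C3, a methylene end. So the two ends of that double bond are unlike: C6 holds two carbon groups, C3 holds two hydrogens. On the right, C9 is bonded to C6, O4 is bonded to C3, and a ring closes through C9, N5, O4, C3 and C6. The thiophene ring stays on C9 and the two methyl groups stay on C6. Two bonds form, C9-C6 and O4-C3. C6-C3 drops to a single bond. C9-N5 is drawn triple on the left and double on the right. The drawing keeps O4 bonded to N5.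

The step drawn here, read from left to right, is a 1,3-dipolar cycloaddition of a nitrile oxide to an alkene.

Energies and distances lie outside any drawing; they are taken here from the calculation, one claim at a time. The level is B3LYP-D3(BJ)/def2-SVP in the gas phase, the energies are given in electronic energy and a barrier is counted from the complex of the two partners, unless something else is named. By bond order is meant the Wiberg bond order in the IAO basis.

Take C9 and C6, then O4 and C3: on the climb, how many ångström lie between each pair, and what bond order does each pair share? 25% of the way along the stretch of the path in which the bonds change, the electronic energy at B3LYP-D3(BJ)/def2-SVP in the gas phase lies 18.5 kcal/mol above the complex of the two partners; C9-C6 measures 2.37 Å (bond order 0.18), O4-C3 measures 2.31 Å (0.17).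

How high does the climb go? The calculation finds a barrier of 19.5 kcal/mol at B3LYP-D3(BJ)/def2-SVP in the gas phase, in electronic energy, above the complex of the two partners. Beside it stands a barrier of 21.7 kcal/mol at ωB97M-V/def2-TZVP//B3LYP-D3(BJ)/def2-SVP in the gas phase, in electronic energy, above the complex of the two partners.

Where on the stretch does that maximum sit? The transition state is reached at 35% of the stretch of the path in which the bonds change. Is a place on the stretch the same thing as the progress of the bonds, and is this transition state early or late? At the transition state the two forming bonds stand, on average, at 29% of their change in bond order; under 40% counts as early and over 60% as late, so it is early; the per cent of the stretch measures something else, the place on the way. Along the path the bonds change in one stage.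

And further on, what do C9-C6 and O4-C3 measure? 50% of the way along the stretch of the path in which the bonds change, the electronic energy at B3LYP-D3(BJ)/def2-SVP in the gas phase lies 16.7 kcal/mol above the complex of the two partners; C9-C6 measures 2.07 Å (bond order 0.48), O4-C3 measures 2.08 Å (0.44). At 50% of that stretch the path is not yet at its end: the energy there lies 49.3 kcal/mol above the minimum at the product end of the path. The calculation arrives at a reaction energy of -32.6 kcal/mol at B3LYP-D3(BJ)/def2-SVP in the gas phase, in electronic energy, between the minima at the two ends of the path. With the geometries unchanged, a better level, ωB97M-V/def2-TZVP, gives this step a reaction energy of -42.3 kcal/mol.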